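`Cl[C:5]1=[CH:9][CH:7]=[CH:4]C1.FC[CH:8]=[O:2]>>FC[C@@H:8]1[C@@:5]2(Cl)C[C@H:4]([CH:7]=[CH:9]2)[O:2]1`

`Cl[C:5]1=[CH:9][CH:7]=[CH:4]C1.FC(F)C[CH:8]=[O:2]>>FC(F)C[C@H:8]1[C@:5]2(Cl)C[C@@H:4]([CH:7]=[CH:9]2)[O:2]1`

Taken from left to right as drawn, each of the two reactions is a hetero-Diels-Alder reaction of a diene with a heterodienophile.

A single group separates the two structures: the methylene carbon bonded to C8 of the aldehyde bears a fluorine atom in the fluoro member and a difluoromethyl group in the difluoromethyl member. The left-hand side of each reaction holds two molecules: this aldehyde, with its double bond C8-O2, and a five-membered carbon ring that carries chlorine on C5, has the double bonds C5-C9 and C7-C4, and closes through an unlabelled methylene carbon between C4 and C5. The right-hand side holds one molecule, a bridged bicycle: a six-membered ring of C5, C8, O2, C4, C7 and C9, spanned by that unlabelled methylene carbon. Two bonds are new on the right-hand side, C5-C8 and C4-O2. C8-O2 drops to a single bond, and so do C5-C9 and C7-C4, while C9-C7 rises to a double bond. These changes are the same in both members. On both sides the changed group stands on the methylene carbon that lies between it and C8, an atom whose bonds change; C8 is the carbonyl carbon on the left-hand side and a ring atom on the right-hand side.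

Reaction energies are ranked with their signs, the more negative being the lower, and not ranked at 1.0 kcal/mol or less apart; what is compared throughout is the electronic reaction energy in the gas phase; the same structures, those optimised at B3LYP-D3(BJ)/def2-SVP, are used at both levels; either member's reaction energy is a difference between the separate, relaxed molecules of the two sides: right-hand side less left-hand side. At B3LYP-D3(BJ)/def2-SVP the fluoro member shows a reaction energy of -12.7 kcal/mol, the difluoromethyl member one of -12.7 kcal/mol: to the tenth the two values agree, too close to call. At ωB97M-V/def2-TZVP, -14.0 kcal/mol is computed as the reaction energy of the fluoro member, -15.2 kcal/mol as that of the difluoromethyl member; the two differ by 1.2 kcal/mol, with the difluoromethyl member the lower. Subtracting the fluoro member's reaction energy from the difluoromethyl member's gives the energy of a formal exchange: the difluoromethyl member's reaction forwards, the fluoro member's backwards. On going from B3LYP-D3(BJ)/def2-SVP to ωB97M-V/def2-TZVP the reaction energy of the fluoro member shifts by -1.3 kcal/mol, the one of the difluoromethyl member by -2.5 kcal/mol: the difference goes from 0.0 kcal/mol to -1.2 kcal/mol, a change of 1.2 kcal/mol. For this class the count runs over 1,499 pairs, which draw on 1,358 reactions: one reaction energy shifts by 1.3 kcal/mol and a pair's difference by 0.5 kcal/mol (median sizes); in eight pairs out of ten the difference changes by 1.3 kcal/mol at most; 1,075 pairs can be ranked at B3LYP-D3(BJ)/def2-SVP, and at ωB97M-V/def2-TZVP the ranking is unchanged in 960, reversed in 2 and lost, as too close, in 113; the pairs counted for the class include this pair. On a further pair from this class, the difference at B3LYP-D3(BJ)/def2-SVP serves as the estimate at ωB97M-V/def2-TZVP, to within 1.3 kcal/mol eight times out of ten; in 960 of the 1,075 ranked pairs the lower member stays the same; for a single reaction energy the median shift is 1.3 kcal/mol: at least twice a difference's 0.5 kcal/mol; the accuracy of either level is not what these counts test. This pair: a change of 1.2 kcal/mol in the difference, within the 1.3 kcal/mol that covers eight pairs in ten; no ranking can be given at B3LYP-D3(BJ)/def2-SVP; at ωB97M-V/def2-TZVP the difluoromethyl member is the lower.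

How often such an estimate holds was counted on some computed cases of the class; for further cases it may hold less often.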